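`C[C:9](=O)[NH:1][C:2](=O)[C@H:3](N)O`

Which bonds have to be made and broken between C3, C2, C9 and N1 in `C[C:9](=O)[NH:1][C:2](=O)[C@H:3](N)O>>C[C:9](=O)[C@H:3](N)O.O=[C:2]=[NH:1]`? The steps of one class all share one pattern of changing bonds between the same elements; in this step a carbon-carbon bond forms, a carbon-carbon bond breaks, a carbon-nitrogen bond breaks and a carbon-nitrogen single bond becomes a double bond; the members are steps that start from one molecule, taken from two public data sets and computed anew. Of a structure only the changing bonds, and which of them have an atom in common, decide on membership; 10 non-hydrogen atoms is the largest member's size.

Which labelled atoms carry those changes? The reactant holds the open chain C9, N1, C2, C3. C3-C9 forms, joining the two end atoms of that chain. C3-C2 breaks, and N1-C9 breaks. N1-C2 rises to a double bond. At the saddle point the reacting atoms form a ring of four atoms: C3, C2, N1 and C9.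

What sits at these atoms in the reactant? The single starting molecule is `C[C:9](=O)[NH:1][C:2](=O)[C@H:3](N)O`, an imide. N1 bears one hydrogen and stands between two carbonyl carbons. C9 carries a methyl group and its carbonyl oxygen. C2 carries its carbonyl oxygen and is joined to C3. C3 is a stereocentre that bears one hydrogen, an amino group and a hydroxyl group.

What is new in the products? The step gives two molecules. In the ketone `C[C:9](=O)[C@H:3](N)O`, C3 bears C9 where it bore C2, and C9 bears C3 where it bore N1. The other product, `[NH:1]=[C:2]=O`, is isocyanic acid, in which C2 is doubly bonded to N1 and to its oxygen.

Both barriers count from the minimum at the reactant end of the path, at B3LYP-D3(BJ)/def2-SVP, with geometries and harmonic frequencies of that level, as an ideal gas at 298.15 K and 1 atm; in this class one molecule passes through the saddle point. The Gibbs free energy of activation is the electronic barrier plus the changes in zero-point energy and thermal enthalpy, plus the entropy term, which is minus the temperature times the change in entropy. The electronic barrier of this step, 86.7 kcal/mol, becomes 84.3 kcal/mol in free energy: the correction amounts to -2.4 kcal/mol. Among 151 steps of this class the correction runs from -4.1 kcal/mol to -1.5 kcal/mol in four cases of five, with -3.0 kcal/mol as its median; the step told here lies inside that range. On a further step of the class take 3.0 kcal/mol off the electronic barrier and keep a margin of 1.5 kcal/mol: that held in at least four of five counted steps. Tried on this step: 86.7 kcal/mol with 3.0 kcal/mol taken off comes to 83.7 kcal/mol; the calculation gives 84.3 kcal/mol: 0.6 kcal/mol off, inside the margin.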